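Notes to self on this step, starting from the drawings. One reactant is `[CH2:8]=[NH:4]`, a carbon-nitrogen double bond with a methylene end C8 and a nitrogen N4 that carries one hydrogen. The other is `[H]/[N:3]=[C:7](/C)[CH:2](C)C`. Its nitrogen N3 also carries one hydrogen and is doubly bonded to C7. C7 bears a methyl group and is joined to C2. C2 bears two methyl groups and the hydrogen H2. The product is `CNNC(C)=C(C)C`.

Reading the two sides against each other gives the bond list. N3-N4 forms. C8-H2 forms. C2-H2 breaks. C7-C2 rises to a double bond, N3-C7 drops to a single bond, and C8-N4 drops to a single bond. The reacting atoms H2, C2, C7, N3, N4 and C8 make a ring of six atoms at the transition state.

What would one say from the structures alone? The forecaster reasoned that nothing in the connectivity offers an intermediate, so the path should run in one stage through one transition state. The forecaster argued that the cost would come from stretching a carbon-hydrogen bond while the new nitrogen-nitrogen bond is only partly built. It reasoned that the methyl groups on C2 and C7 should help a little, and it expected the small imine to be a middling partner for this job. The forecaster thought that making N3-N4 would be the easier motion, so N3-N4 should change before C2-H2. The forecaster judged bond making and bond breaking to be roughly in balance, so the transition state was expected to be central.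

Now the calculation. Two conventions to fix: barriers are counted from the complex of the two partners; unless something else is named they are given in electronic energy, in the gas phase, at B3LYP-D3(BJ)/def2-SVP. Also, by bond order is meant the Wiberg bond order in the IAO basis.

Walking from the reactant end, the thing to look at is how H2 stands between its two carbons and how wide the gap between the two nitrogens is. 1% into the stretch of the path in which the bonds change, the electronic energy at B3LYP-D3(BJ)/def2-SVP in the gas phase stands at 14.4 kcal/mol above the complex of the two partners; C8-H2 is 1.95 Å long (bond order 0.05), N3-N4 is 2.47 Å long (0.04), C2-H2 is 1.11 Å long (0.86).

Next, the top of the profile. The climb comes out as a barrier of 46.1 kcal/mol in electronic energy above the complex of the two partners at B3LYP-D3(BJ)/def2-SVP in the gas phase. On the same geometries, the second level gives a barrier of 54.5 kcal/mol in electronic energy above the complex of the two partners at ωB97M-V/def2-TZVP//B3LYP-D3(BJ)/def2-SVP in the gas phase. Regarding the height, the blind forecast of 31.0 kcal/mol for the barrier in electronic energy above the complex of the two partners at B3LYP-D3(BJ)/def2-SVP in the gas phase came out 15.1 kcal/mol too low.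

Where on the path does that top sit? The transition state comes at 53% of the stretch of the path in which the bonds change. On its character: the blind forecast that the transition state would be central does not hold: judged by how far the bond changes have come, the transition state is late.

Past the top, look at the same three contacts again: which carbon has H2, and where the two nitrogens stand. 74% into the stretch of the path in which the bonds change, the electronic energy at B3LYP-D3(BJ)/def2-SVP in the gas phase stands at 40.7 kcal/mol above the complex of the two partners; C8-H2 is 1.13 Å long (bond order 0.84), N3-N4 is 1.87 Å long (0.71), C2-H2 is 1.86 Å long (0.09).

How do the bonds compare at the saddle point itself? There, at the transition state, C2-H2 is further along than N3-N4, and at the transition state, C2-H2 and C8-H2 are about equally far along.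

As for the sequence over the whole path, the blind forecast that N3-N4 would change before C2-H2 along the path stays open: the calculation does not settle it.

The forecast that the path would run in one stage holds: along the path the bonds change in one stage.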